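`CCC[C:6]1=[C:9](C(C)(C)C)[O:8][C:10](=[O:2])[C:5]1=[O:1]`

What becomes of the bonds O8-C10 and C10-C5 in `CCC[C:6]1=[C:9](C(C)(C)C)[O:8][C:10](=[O:2])[C:5]1=[O:1]>>CCC[C:6]([C:9](C(C)(C)C)=[O:8])=[C:5]=[O:1].[C-:10]#[O+:2]`, which bonds are made, and how high is the barrier of this step?

As drawn, from left to right, this step is a loss of carbon monoxide from a furan-2,3-dione to an alpha-oxoketene.

Both bonds break, O8-C10 and C10-C5, and no bond forms between atoms that are unbonded in the reactant. The reactant `CCC[C:6]1=[C:9](C(C)(C)C)[O:8][C:10](=[O:2])[C:5]1=[O:1]` is a five-membered ring running C5, C6, C9, O8, C10. C10 stands between O8 and C5 and carries O2 as a carbonyl oxygen; C5 carries O1 in the same way. C6 and C9 share the carbon-carbon double bond of the ring: C6 bears a propyl chain, C9 a tert-butyl group. C10 leaves with O2 as `[C-:10]#[O+:2]`, and C10-O2 rises to a triple bond. The other product, `CCC[C:6](=[C:5]=[O:1])[C:9](=[O:8])C(C)(C)C`, is open-chain. In it, O8-C9 rises to a double bond, which makes C9 a ketone carbon, and C6-C9 drops to a single bond. C5-C6 rises to a double bond, and C5 now bears two double bonds, one to C6 and one to O1, and no other neighbour.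

B3LYP-D3(BJ)/def2-SVP, gas phase, for energies, geometries and harmonic frequencies alike; in this class one molecule passes through the saddle point, and both barriers count from the reactant at its lowest located minimum. Zero-point energy is what a molecule's vibrations keep at absolute zero; a barrier takes in its change from starting point to saddle point. This step has an electronic barrier of 35.5 kcal/mol; with zero-point energy it stands at 32.5 kcal/mol: a correction of -3.0 kcal/mol. -2.8 kcal/mol is the median correction over 337 of the class's steps, and -3.0 kcal/mol to -2.6 kcal/mol holds four in five of them; the step told here lies at the lower end of that range. A margin of 0.2 kcal/mol around the electronic barrier less 2.8 kcal/mol took in at least four in five of these steps: keep it for a further step. Here: 32.7 kcal/mol with the median correction, 32.5 kcal/mol by the calculation: 0.2 kcal/mol apart, inside the margin.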